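How high is the barrier when the substrate meets the cyclohexyl azide, and how long are the two forming bonds at the saddle point?

Let us begin with what is drawn: `O[C@@H]1[C@H]([C@H](O)[C@@H](CO)O[C@H]1c1c(COC[C:5]#[CH:1])cc(c(Cc2ccc(cc2)CC)c1)Cl)O.[N-:9]=[N+:8]=[N:7]C1CCCCC1>>C1CCCC([n:7]2[cH:1][c:5]([n:9][n:8]2)COCc2c([C@H]3[C@H](O)[C@@H](O)[C@@H]([C@@H](CO)O3)O)cc(c(c2)Cl)Cc2ccc(cc2)CC)C1`. The reacting part of the substrate is its terminal alkyne. C1 carries the hydrogen, and C5 carries the methylene group of an ether. That ether links the alkyne to a chlorinated benzene ring, which also bears the sugar ring and an ethylbenzyl group. In the cyclohexyl azide, N7 is bonded to the cyclohexane ring, N8 is the central nitrogen and N9 is the terminal nitrogen. Two bonds form, C1-N7 and C5-N9. As drawn, the step is a cycloaddition of an azide to a terminal alkyne that gives the 1,4-triazole.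

Before any number, consider a forecast made from these pictures alone. The forecaster saw the drawings, the changing bonds, the method and what was asked, and no number. The forecaster thought that neither partner was strongly activated. It judged that the sugar and the diarylmethane were remote and would matter only through weak contacts. The forecaster reasoned that the main cost would be bending the azide and the alkyne out of linearity, and it reasoned that this cost would be repaid only late. The forecaster expected both forming bonds to be long at the transition state. The forecaster reasoned that N9 was unhindered and had the larger orbital coefficient, and it expected C5-N9 to be the shorter bond. The forecaster argued that N7 had to bend and carried the secondary cyclohexyl group, and it expected C1-N7 to be the longer bond.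

Now we turn to the calculation. The origin of both geometries and energies is OrbMol v2 (a neural network potential). The potential imitates ωB97M-V/def2-TZVPD. A small network taught on similar steps at the potential's target DFT level corrected both geometries and energies. For what comes next, gas-phase electronic energy is meant, measured from the two partners' complex. The step as a whole carries a -75.1 kcal/mol reaction energy from the first minimum to the last. On the height you asked about, the computation finds a barrier of 21.3 kcal/mol, and the blind forecast of 22.0 kcal/mol for the barrier ended up 0.7 kcal/mol too high. Only one starting arrangement and conformer of the partners was followed.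

The charges and the Wiberg bond orders come from GFN2-xTB. The forming bonds appear as C1-N7 with a bond order of 0.27 at the transition state and C5-N9 with a bond order of 0.26. In the alkyne and the azide stand C1-C5 with a bond order of 2.58, N7-N8 with a bond order of 1.48 and N8-N9 with a bond order of 2.09.

Now for the distances themselves. For scale, take C1-N7 measuring 1.34 Å at the product end and C5-N9 measuring 1.36 Å at the product end of the path. Against these stands C1-N7 measuring 2.10 Å in the transition state, and the forecast of 2.18 Å for C1-N7 came out 0.08 Å too long. For the other forming bond, C5-N9 at the saddle point, 2.18 Å, is longer than C1-N7, 2.10 Å, and the blind forecast of 2.10 Å for C5-N9 at the saddle proved 0.08 Å too short.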